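`Clc1ccc([N:1]=[N+:4]=[N-:5])cc1.COC[CH:6]=[CH2:7]>>COC[C@@H:6]1[N:1](c2ccc(Cl)cc2)[N:4]=[N:5][CH2:7]1`

`CC(C)(C)[N:1]=[N+:4]=[N-:5].COC[CH:6]=[CH2:7]>>COC[C@H:6]1[N:1](C(C)(C)C)[N:4]=[N:5][CH2:7]1`

Read from left to right, both reactions drawn here are of one class: each is a 1,3-dipolar cycloaddition of an azide to an alkene.

The one change between the two drawings is the group on N1: in the 4-chlorophenyl member it is a benzene ring, joined to N1 through one ring carbon and carrying chlorine at the opposite ring position, and in the tert-butyl member it is a quaternary carbon with three methyl groups. The rest of the two drawings is the same, atom for atom. Each azide is a chain of three nitrogens: N1 carries the group, N4 is the central atom with the formal plus charge, and N5 is the terminal atom with the formal minus charge. The partner in both members is allyl methyl ether, a three-carbon alkene with a methoxy group on its saturated carbon. C7 is the terminal methylene of the alkene, and C6 is the alkene carbon that carries the methoxymethyl group. Two bonds form: N1-C6 and N5-C7. No bond is drawn as breaking. N1-N4 drops to a single bond, and C6-C7 drops to a single bond. The varied group sits directly on N1, one of the atoms that takes a new bond. The products are five-membered rings built from N1, N4, N5, C7 and C6, with a double bond drawn between N4 and N5. In each product N1 carries its group and three single bonds, and C6 carries the methoxymethyl group and is a stereocentre.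

Either member's barrier starts from the separated molecules; no structure is optimised anew in the solvent model: the geometries are the gas-phase ones; which barrier is the lower is said only for gaps over 1.0 kcal/mol; every barrier below is an electronic energy at B3LYP-D3(BJ)/def2-SVP.

For the 4-chlorophenyl member the barrier in the gas phase is 10.2 kcal/mol, for the tert-butyl member it is 12.3 kcal/mol, a gap of 2.1 kcal/mol with the 4-chlorophenyl member as the lower.

The barriers in a conductor-like polarizable continuum model of acetonitrile are 11.7 kcal/mol for the 4-chlorophenyl member and 14.3 kcal/mol for the tert-butyl member, a gap of 2.6 kcal/mol with the 4-chlorophenyl member as the lower.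

Between the gas phase and the conductor-like model of acetonitrile the two barriers move by +1.5 kcal/mol (the 4-chlorophenyl member) and +2.0 kcal/mol (the tert-butyl member): the gap (the tert-butyl member's barrier less the 4-chlorophenyl member's) goes from +2.1 kcal/mol to +2.6 kcal/mol and so moves by 0.5 kcal/mol.

Taking the counted pairs of the class together, 490 pairs of 505 reactions, the median size of a barrier's move is 1.4 kcal/mol, that of a gap's move 0.5 kcal/mol; 1.1 kcal/mol or less holds for eight of ten gaps; counted over the 278 pairs whose gap is called in the gas phase: the same order in the conductor-like model of acetonitrile in 228, the other order in none, too close to call in 50; this pair is among those counted.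

Should a further pair of this class come up, the gap in the gas phase carries over to the conductor-like model of acetonitrile as it is, within 1.1 kcal/mol in eight cases of ten; a single barrier is another matter: its median move, 1.4 kcal/mol, is at least twice the gap's, 0.5 kcal/mol; these numbers leave aside how near the continuum model comes to the truth.

Here the gap moves by 0.5 kcal/mol and so lies within the 1.1 kcal/mol that eight of ten keep; the pair's order holds: the 4-chlorophenyl member has the lower barrier in the gas phase and in the conductor-like model of acetonitrile.

How often such an estimate holds was counted on some computed cases of the class; for further cases it may hold less often.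

Outside that comparison, on the same geometries, the more reliable ωB97M-V/def2-TZVP gives gas-phase barriers of 16.6 kcal/mol for the 4-chlorophenyl member and 19.5 kcal/mol for the tert-butyl member.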